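Start with what hangs on the ring of `O=C(C(F)(F)F)[C:5]1=[CH:8][C@@H:1](c2ccccc2)[O:4][C:7](=O)[CH2:2]1`. The molecule is a six-membered ring with one oxygen in it and one carbon-carbon double bond. Going round as drawn, the ring atoms run C5, C8, C1, O4, C7, C2 and back to C5. C1 carries a phenyl group and one hydrogen, and it is the stereogenic centre of the reactant. It is bonded to the ring oxygen O4 on one side and to C8 on the other. C8 carries one hydrogen and is joined by the ring double bond to C5. C5 carries a trifluoroacetyl group, a ketone carbonyl with a trifluoromethyl group on its far side. C2 is a plain methylene group that links C5 to C7. C7 is the ester carbon, with its carbonyl oxygen outside the ring and O4 inside it.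

Two bonds break in this reaction, C2-C7 and C1-O4, and the ring opens at both places. C7 leaves with its two oxygens as carbon dioxide, `O=[C:7]=[O:4]`, and O4-C7 rises to a double bond. The four carbons left behind make up the chain of the diene `O=C(C(F)(F)F)[C:5](=[CH2:2])/[CH:8]=[CH:1]\c1ccccc1`. In that chain C2-C5 rises to a double bond, C8-C1 rises to a double bond, and C5-C8 drops to a single bond. Each group can now be traced into the product. C2 is the bare methylene end of the diene. The trifluoroacetyl group stays on C5, an inner carbon of the diene, and carries through unchanged. C8 keeps its hydrogen as the other inner carbon. The phenyl group stays on C1, which keeps its hydrogen and forms the far end of the diene.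

As drawn, this reaction is a retro-hetero-Diels-Alder loss of carbon dioxide from a 3,6-dihydro-2-pyranone to a diene; a card of that class is counted over 55 such reactions that we have computed ourselves, each with a path that joins its two ends; all of them are computed here along the path that forms the new stereogenic double bond in the (Z) form, and start from a 3,6-dihydro-2-pyranone with groups at position 6 and on the double bond. Energies are electronic energies at ωB97M-V/def2-TZVP//B3LYP-D3(BJ)/def2-SVP in the gas phase; a barrier counts from the minimum at the reactant end of the path. On the card the middle eight tenths of the barriers run from 42.1 kcal/mol to 50.2 kcal/mol, around a median of 46.4 kcal/mol. How far such an estimate carries, the members show: left out in turn and given the median of the others, they are missed by 2.9 kcal/mol on the mean; for 31% of them the estimate lies within two kcal/mol. For this reaction the estimate, the median of the other members, is 46.4 kcal/mol. The barrier from the calculation itself is 50.5 kcal/mol. That lies over the upper end of the span of the card's middle eight tenths. The estimate is 4.1 kcal/mol too low; this miss is larger than the card's mean error, 2.9 kcal/mol. At the saddle point, C2-C7 measures 1.72 Å to 1.79 Å in eight of ten of the card's reactions, 1.76 Å by the card's estimate and 1.79 Å in the calculation; C1-O4 measures 2.19 Å to 2.29 Å in eight of ten of the card's reactions, 2.25 Å by the card's estimate and 2.27 Å in the calculation. By how far its bonds have changed, this is a central transition state.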